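The forecaster saw the drawn structures, the bonds that change, the level and the medium. What it could not see was any energy, any distance at the saddle point or any bond order from the calculation. Drawn with its labels, the step is `O=[N+]([O-])/[CH:8]=[CH:4]/[CH:7]=[CH2:9].C[C:5](C=O)=[CH2:3]>>C[C@@:5]1(C=O)[C@H:8]([N+](=O)[O-])[CH:4]=[CH:7][CH2:9][CH2:3]1`.

As drawn, from left to right, this step is a Diels-Alder reaction. Partner A is `[CH2:9]=[CH:7]/[CH:4]=[CH:8]/[N+](=O)[O-]`, which bears C4, C7, C8 and C9, and partner B is `[CH2:3]=[C:5](C)C=O`, which bears C3 and C5.

Read the drawing atom by atom. C9 and C3 are the two methylene ends, one on each molecule. C8 is the other end of the chain of partner A, and it carries the nitro group. C5 carries the methyl group and the formyl group, and it ends up with no hydrogen on it. Two new bonds form, C9-C3 and C8-C5, and they close a six-membered ring. C7-C4 rises to a double bond in that ring, while C9-C7, C4-C8 and C3-C5 each drop to a single bond. The nitro group stays on C8 and the formyl group stays on C5. The transition state taken up here is the endo, s-cis one, with the formyl group as the reference group.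

From these structures the forecaster reasoned that the nitro group would drain electron density from partner A. It reasoned that the aldehyde would do the same to partner B, so neither partner would be a good donor. The frontier orbital interaction should then be weak. The forecaster argued that C8-C5 would join the two most heavily substituted carbons. The forecaster concluded that the barrier should stand noticeably above that of an unsubstituted pairing of a diene and an alkene. The forecaster expected the two unsubstituted methylene carbons to approach closely, so C9-C3 should form ahead. C8-C5 should lag, and the forecaster expected it to be much longer. The forecaster reasoned that both bonds would still be far from their final lengths and that the pi systems would be only partly reorganized. It judged that the barrier would be high enough to keep the saddle from being very early, and it concluded that the transition state would be central.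

The calculation locates a saddle point with a single imaginary frequency of 424i cm-1. The level is ωB97M-V/def2-TZVP//B3LYP-D3(BJ)/def2-SVP in the gas phase, the energies are given in electronic energy and a barrier is counted from the separated molecules, unless something else is named. First come the frontier orbitals of the separate partners. The gap from the HOMO of partner A to the LUMO of partner B at B3LYP-D3(BJ)/def2-SVP, 5.7 eV, is larger than the gap from the HOMO of partner B to the LUMO of partner A at B3LYP-D3(BJ)/def2-SVP, 4.2 eV. Next comes the cost of bending the two partners into shape. The 17.4 kcal/mol of electronic energy to distort partner A, the 12.8 kcal/mol of electronic energy to distort partner B and the electronic interaction energy of -21.1 kcal/mol between them add up to the barrier of 9.1 kcal/mol in electronic energy above the separated molecules at B3LYP-D3(BJ)/def2-SVP in the gas phase. Of the two partners, the electronic distortion energy of partner B at B3LYP-D3(BJ)/def2-SVP in the gas phase, 12.8 kcal/mol, is smaller than that of partner A, 17.4 kcal/mol.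

Now the height of the climb itself. Level after level on the same structures (the saddle point and the minima on both sides, from B3LYP-D3(BJ)/def2-SVP), the barrier in electronic energy above the separated molecules in the gas phase reads 9.1 kcal/mol at B3LYP-D3(BJ)/def2-SVP, 20.0 kcal/mol at B3LYP/6-31G(d), 16.4 kcal/mol at M06-2X/def2-TZVP, 7.6 kcal/mol at PBE0-D3(BJ)/def2-SVP and 17.7 kcal/mol at ωB97M-V/def2-TZVP. The blind forecast of 27.0 kcal/mol for the barrier in electronic energy above the separated molecules at ωB97M-V/def2-TZVP//B3LYP-D3(BJ)/def2-SVP in the gas phase proved 9.3 kcal/mol too high. Over the whole step the calculation arrives at a reaction energy of -42.4 kcal/mol at ωB97M-V/def2-TZVP//B3LYP-D3(BJ)/def2-SVP in the gas phase, in electronic energy, between the separate, relaxed molecules of the two sides.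

Turning to the geometry, the optimised structure has C9-C3 measuring 2.03 Å at the transition state. The forecast of 2.15 Å for C9-C3 proved 0.12 Å too long, which counts as a hit. The same structure also has C8-C5 measuring 2.69 Å. The forecast of 2.45 Å for C8-C5 proved 0.24 Å too short. In the finished ring the calculation has C9-C3 measuring 1.53 Å at the product end of the path and C8-C5 measuring 1.55 Å.

How far have the bonds come at the saddle point? The charges are IAO charges and the bond orders are of Wiberg's kind, in the IAO basis, at B3LYP-D3(BJ)/def2-SVP. The forming bonds stand at C9-C3 with a bond order of 0.48 at the transition state and C8-C5 with a bond order of 0.16. Partner A shows C7-C4 with a bond order of 1.36, C9-C7 with a bond order of 1.42 and C4-C8 with a bond order of 1.51. Partner B shows C3-C5 with a bond order of 1.42. Along the path the bonds change in one stage. In the motion across the saddle point, of the stretching of the two forming bonds in the imaginary mode, C9-C3 makes up 89%. C9-C3 has covered 47% of the way to its product bond order at the transition state, and C8-C5 has covered 16% of the way to its product bond order. On average the two forming bonds stand at 31% of their change in bond order. The blind forecast that the transition state would be central does not hold: the saddle point is early.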